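The question is which bonds change between the two sides of `[CH2:5]=[O+:9][O-:6].c1coc([CH:8]=[CH2:4])c1>>c1coc([C@H:8]2[O:6][O:9][CH2:5][CH2:4]2)c1`, and what can be said of the reaction energy of this step.

Start at the reacting atoms. In `c1coc([CH:8]=[CH2:4])c1`, a furan ring sits on C8, joined through the ring carbon next to the furan oxygen, and C4 is a methylene end with no substituent. In `[CH2:5]=[O+:9][O-:6]`, C5 is a methylene end with no substituent, double-bonded to O9; O9 carries the formal positive charge, and O6, the terminal oxygen, carries the formal negative charge.

As drawn, from left to right, this step is a 1,3-dipolar cycloaddition of a carbonyl oxide to an alkene.

The one molecule on the product side is `c1coc([C@H:8]2[O:6][O:9][CH2:5][CH2:4]2)c1`, and it carries no formal charges. Its new ring has five members: C5, O9 and O6 from the carbonyl oxide, and C4 and C8 from the alkene. Two bonds form. C5-C4 is a new carbon-carbon bond between the two methylene ends, and O6-C8 is a new bond from the terminal oxygen to the carbon that bears the furan ring. C5-O9 drops to a single bond, and C4-C8 drops to a single bond. C8 is a stereocentre on the product side, drawn as one configuration, and neither reactant has a stereocentre.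

Everything here is at B3LYP-D3(BJ)/def2-SVP in the gas phase, the geometries and harmonic frequencies too; the two reaction energies told here are taken between the separate, relaxed molecules of the two sides, as the product side's energy less the reactant side's; in this class two molecules become one. The correction of this step is +5.2 kcal/mol: its reaction energy is -62.8 kcal/mol in electronic energy and -57.6 kcal/mol with zero-point energy. Zero-point energy is what vibrations hold even at absolute zero; two molecules end as one, so free motion has turned into further vibrations, and the product side holds more zero-point energy. Over all 22,029 computed steps in which two molecules become one, whatever their class, none larger than 28 non-hydrogen atoms, around a median of +4.5 kcal/mol, four in five of the corrections lie from +3.4 kcal/mol to +5.6 kcal/mol; for a step whose class is not counted, that gives: electronic reaction energy plus 4.5 kcal/mol, margin 1.1 kcal/mol. That count is mostly of cycloadditions, though, and a whole class of any kind can lie outside its margin. In this class by itself 241 steps are counted: a median correction of +5.1 kcal/mol, with four in five from +4.5 kcal/mol to +5.5 kcal/mol; this step lies inside that range. For a further step of the class: add 5.1 kcal/mol to its electronic reaction energy to obtain the one with zero-point energy; margin 0.6 kcal/mol (how far that range reaches from its median); what the margin covers is the correction's spread, not the error of a reaction energy. Worked on this step, the rule by the count of molecules gives -58.3 kcal/mol; computed: -57.6 kcal/mol; 0.7 kcal/mol apart, inside the count's margin of 1.1 kcal/mol. The class's rule, worked likewise: -62.8 kcal/mol plus 5.1 kcal/mol gives -57.7 kcal/mol, 0.1 kcal/mol from the computed -57.6 kcal/mol, inside the class's margin of 0.6 kcal/mol; on this step the class's rule is the closer of the two.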